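Let us start with what the forecaster could see, and what not. It had the two drawn molecules, the product, the bonds that change, and the method; it had no number from the calculation. On the board, partner A is `C[C:5](N)=[O:6]`, which bears C5 and O6, and partner B is `[H]/N=[C:9](/C)[NH2:7]`, which bears N7 and C9. The product is `[H]/N=[C:9](/C)[O:6][C:5](C)(N)[NH2:7]`. Reading the drawings, C5-N7 forms and O6-C9 forms, while C9-N7 breaks. C5 ends with four single bonds: to its methyl group, to its own amino group, to N7 and to O6. C9 keeps its imino group and its methyl group and trades N7 for O6. No hydrogen moves between the partners.

Now the forecast. The forecaster pictured the four reacting atoms closed into a tight ring. It reasoned that orbital overlap across such a ring would be poor, so the barrier should be high. The forecaster judged that C9 would not be strongly electrophilic, since it keeps its imino double bond. It thought N7 would be a poor leaving group. The forecaster argued that the amino group already on C5 should make that carbon less electrophilic. It reasoned that the product would be less stable than the starting amide, so the transition state should look like the product. From that, the forecaster expected C9-N7 to be stretched a long way and O6-C9 to be fairly close to bonding distance.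

We turn to the optimised saddle point, where the reacting atoms form a ring of four atoms, and we take the geometry bond by bond. For the new carbon-oxygen contact the calculation finds O6-C9 measuring 1.86 Å at the transition state. The forecast of 1.82 Å for O6-C9 was 0.04 Å too short, which counts as a hit. The bond that opens started as C9-N7 measuring 1.39 Å at the reactant end of the path, and the saddle point has C9-N7 measuring 1.70 Å at the transition state. On this second distance, the forecast of 1.98 Å for C9-N7 was 0.28 Å too long. The remaining contact appears as C5-N7 measuring 1.56 Å.

How far along is each bond? A word on definitions: by bond order is meant the Wiberg bond order in the IAO basis, by charge the IAO charge, at B3LYP-D3(BJ)/def2-SVP. Then C5-N7 stands at 78% of its change in bond order at the transition state, and O6-C9 stands at 39% of its change in bond order. For the breaking bond, C9-N7 stands at 46% of its change in bond order. Over the set, the three forming and breaking bonds have made 54% of their change in bond order on average. As to where the saddle point lies on the path, the blind forecast that the transition state would be late does not hold: the saddle point is central.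

What moves in the imaginary mode? The structure carries a single imaginary frequency of 492i cm-1. Within it, of the stretching of the three forming and breaking bonds in the imaginary mode, O6-C9 makes up 47%, and of the stretching of the three forming and breaking bonds in the imaginary mode, C9-N7 makes up 43%. As for the sequence, along the path C5-N7 changes before O6-C9.

That leaves the height. For the convention, energies are given in electronic energy at ωB97M-V/def2-TZVP//B3LYP-D3(BJ)/def2-SVP in the gas phase, unless something else is named, and a barrier is counted from the complex of the two partners. The climb comes out as a 61.1 kcal/mol barrier in electronic energy above the complex of the two partners at ωB97M-V/def2-TZVP//B3LYP-D3(BJ)/def2-SVP in the gas phase. Against that number, the blind forecast of 46.0 kcal/mol for the barrier in electronic energy above the complex of the two partners at ωB97M-V/def2-TZVP//B3LYP-D3(BJ)/def2-SVP in the gas phase was 15.1 kcal/mol too low.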